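A: Start with `CC(C)Cc1cc[c:6]([C:3](=O)[N:9]=[N+:7]=[N-:2])cc1`. C3 is a carbonyl carbon with two neighbours besides its oxygen: the ring carbon C6 on one side and N9 on the other. N9 opens the azide chain, which runs on through N7 to N2. An isobutyl group sits on the ring across from C6, away from the reacting atoms.

B: And the step as a whole?

A: The step as drawn is `CC(C)Cc1cc[c:6]([C:3](=O)[N:9]=[N+:7]=[N-:2])cc1>>CC(C)Cc1cc[c:6]([N:9]=[C:3]=O)cc1.[N:7]#[N:2]`.

B: What do you read off that?

A: The step drawn here, read from left to right, is a Curtius rearrangement.

B: Go through the bonds, then.

A: C6-C3 breaks and C6-N9 forms, so the ring carbon passes from C3 to N9. N9-N7 breaks as well, and N7 and N2 leave as `[N:7]#[N:2]`. C3 keeps its oxygen, and C3-N9 rises to a double bond. N7-N2 gains triple-bond character. What stays behind is `CC(C)Cc1ccc(N=C=O)cc1`, with the isobutyl group untouched.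

B: Where does the geometry of the saddle point come from?

A: The saddle point and the minima on both sides were optimised at B3LYP-D3(BJ)/def2-SVP. Every other level here is a single point on those geometries.

B: So two questions are open. How high is the barrier for this rearrangement, and how far does its number differ from level to level?

A: Barriers are counted from the reactant at its lowest located minimum; unless something else is named they are given in electronic energy, in the gas phase, at B3LYP-D3(BJ)/def2-SVP. On those terms the step has a 41.0 kcal/mol barrier in electronic energy above the reactant at its lowest located minimum at B3LYP-D3(BJ)/def2-SVP in the gas phase. Between its two sides the calculation finds a reaction energy of -43.4 kcal/mol in electronic energy between the separate, relaxed molecules of the two sides at B3LYP-D3(BJ)/def2-SVP in the gas phase.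

B: Change the basis set next. What comes out at B3LYP-D3(BJ)/6-31G(d)?

A: On those geometries the step has a 35.9 kcal/mol barrier in electronic energy above the reactant at its lowest located minimum at B3LYP-D3(BJ)/6-31G(d)//B3LYP-D3(BJ)/def2-SVP in the gas phase, and for the two sides a reaction energy of -43.4 kcal/mol in electronic energy between the separate, relaxed molecules of the two sides at B3LYP-D3(BJ)/6-31G(d)//B3LYP-D3(BJ)/def2-SVP in the gas phase. Set against B3LYP-D3(BJ)/def2-SVP, B3LYP-D3(BJ)/6-31G(d)//B3LYP-D3(BJ)/def2-SVP lowers the barrier, counted from the reactant at its lowest located minimum, by 5.1 kcal/mol, both in electronic energy in the gas phase.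

B: And B3LYP/6-31G(d), on that same basis set?

A: Here, on the same geometries, the step comes out with a 35.5 kcal/mol barrier in electronic energy above the reactant at its lowest located minimum at B3LYP/6-31G(d)//B3LYP-D3(BJ)/def2-SVP in the gas phase, and the two sides are separated by a reaction energy of -46.6 kcal/mol in electronic energy between the separate, relaxed molecules of the two sides at B3LYP/6-31G(d)//B3LYP-D3(BJ)/def2-SVP in the gas phase. Set against B3LYP-D3(BJ)/def2-SVP, B3LYP/6-31G(d)//B3LYP-D3(BJ)/def2-SVP lowers the barrier, counted from the reactant at its lowest located minimum, by 5.5 kcal/mol, both in electronic energy in the gas phase.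

B: Now another name altogether: M06-2X/def2-TZVP.

A: On those geometries the step shows a 36.2 kcal/mol barrier in electronic energy above the reactant at its lowest located minimum at M06-2X/def2-TZVP//B3LYP-D3(BJ)/def2-SVP in the gas phase, along with a reaction energy of -52.2 kcal/mol in electronic energy between the separate, relaxed molecules of the two sides at M06-2X/def2-TZVP//B3LYP-D3(BJ)/def2-SVP in the gas phase. Set against B3LYP-D3(BJ)/def2-SVP, M06-2X/def2-TZVP//B3LYP-D3(BJ)/def2-SVP lowers the barrier, counted from the reactant at its lowest located minimum, by 4.8 kcal/mol, both in electronic energy in the gas phase.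

B: One remains, ωB97X-D/6-311+G(d,p).

A: On the same geometries it comes to a 35.7 kcal/mol barrier in electronic energy above the reactant at its lowest located minimum at ωB97X-D/6-311+G(d,p)//B3LYP-D3(BJ)/def2-SVP in the gas phase, along with a reaction energy of -50.1 kcal/mol in electronic energy between the separate, relaxed molecules of the two sides at ωB97X-D/6-311+G(d,p)//B3LYP-D3(BJ)/def2-SVP in the gas phase. Set against B3LYP-D3(BJ)/def2-SVP, ωB97X-D/6-311+G(d,p)//B3LYP-D3(BJ)/def2-SVP lowers the barrier, counted from the reactant at its lowest located minimum, by 5.2 kcal/mol, both in electronic energy in the gas phase.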